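How high is the barrier for this ring closure, and what does that number mean?

Look at the drawing: `C[C:6](=[CH2:7])[C:4](C(F)(F)F)=[N+:2]=[N-:5]>>C[C:6]1=[C:4](C(F)(F)F)[N:2]=[N:5][CH2:7]1`. The diazo carbon C4 carries the trifluoromethyl group and is bonded to N2, and N5 is the terminal nitrogen. N2 bears a formal positive charge and N5 a formal negative charge. Next to C4 stands C6, which bears a methyl group and is doubly bonded to C7, a methylene end with two hydrogens. C7-N5 forms. C6-C4 rises to a double bond, and C7-C6 and C4-N2 drop to single bonds. The product holds a five-membered ring, and its formal charges are gone.

The step drawn here, read from left to right, is a 1,5-electrocyclisation of a vinyldiazo compound to a 3H-pyrazole.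

From the structures alone, one would expect two things to weigh on the climb. The forecaster expected the trifluoromethyl group to stabilise the diazo group and to slow the closure. The forecaster thought that bending the two chain ends toward each other should cost energy. On the energy of the product, it reasoned that the new carbon-nitrogen bond should put the product clearly below the reactant, and that a neutral ring in place of a charge-separated diazo unit should help. The forecaster expected the lost conjugation of the diazo group to temper that gain.

Now we need to agree on what a number refers to. Energies are given in electronic energy at ωB97M-V/def2-TZVP//B3LYP-D3(BJ)/def2-SVP in the gas phase, unless something else is named, and a barrier is counted from the reactant at its lowest located minimum. The closure then has a barrier of 26.4 kcal/mol in electronic energy above the reactant at its lowest located minimum at ωB97M-V/def2-TZVP//B3LYP-D3(BJ)/def2-SVP in the gas phase. The blind forecast of 22.0 kcal/mol for the barrier in electronic energy above the reactant at its lowest located minimum at ωB97M-V/def2-TZVP//B3LYP-D3(BJ)/def2-SVP in the gas phase came out 4.4 kcal/mol too low.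

That is one number among several for one and the same saddle point. With the saddle point and the minima on both sides kept as optimised at B3LYP-D3(BJ)/def2-SVP, the barrier in electronic energy above the reactant at its lowest located minimum in the gas phase comes to 25.4 kcal/mol at B3LYP-D3(BJ)/def2-SVP, 24.2 kcal/mol at B3LYP/6-31G(d), 23.9 kcal/mol at B3LYP-D3(BJ)/6-31G(d), 25.7 kcal/mol at B3LYP-D3(BJ)/def2-TZVP and 26.4 kcal/mol at ωB97M-V/def2-TZVP. Each of these entries can also be read as a shift. Set against B3LYP-D3(BJ)/def2-SVP, B3LYP/6-31G(d)//B3LYP-D3(BJ)/def2-SVP lowers the barrier, counted from the reactant at its lowest located minimum, by 1.2 kcal/mol, both in electronic energy in the gas phase. Next, set against B3LYP-D3(BJ)/def2-SVP, B3LYP-D3(BJ)/6-31G(d)//B3LYP-D3(BJ)/def2-SVP lowers the barrier, counted from the reactant at its lowest located minimum, by 1.5 kcal/mol, both in electronic energy in the gas phase. Finally, set against B3LYP-D3(BJ)/def2-SVP, B3LYP-D3(BJ)/def2-TZVP//B3LYP-D3(BJ)/def2-SVP moves the barrier, counted from the reactant at its lowest located minimum, by 0.3 kcal/mol, which counts as about the same, both in electronic energy in the gas phase.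

Where does the step lead? The closure ends on a reaction energy of -14.4 kcal/mol in electronic energy between the minima at the two ends of the path at ωB97M-V/def2-TZVP//B3LYP-D3(BJ)/def2-SVP in the gas phase. The path also carries a reaction energy of -8.3 kcal/mol in electronic energy between the minima at the two ends of the path at B3LYP-D3(BJ)/def2-SVP in the gas phase. The step shows a reaction energy of -14.2 kcal/mol in electronic energy between the separate, relaxed molecules of the two sides at ωB97M-V/def2-TZVP//B3LYP-D3(BJ)/def2-SVP in the gas phase. The blind forecast of -18.0 kcal/mol for the reaction energy in electronic energy between the separate, relaxed molecules of the two sides at ωB97M-V/def2-TZVP//B3LYP-D3(BJ)/def2-SVP in the gas phase came out 3.8 kcal/mol too low.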